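In `COC[C:9](COC)=[S+:1][O-:8]` the carbon C9 carries two methoxymethyl groups; in `C[C:9](C)=[S+:1][O-:8]` the same carbon carries two methyl groups. Everything else is shared: C9 is double-bonded to S1, S1 carries the terminal oxygen O8 with a formal plus on sulfur and a formal minus on oxygen, and the partner in both reactions is `FC(F)(F)[C:7]#[C:3]C(F)(F)F`, whose carbons C7 and C3 each bear a trifluoromethyl group. Two bonds form, C9-C7 and O8-C3, while C9-S1 drops to a single bond and C7-C3 drops from a triple to a double bond. The five-membered rings of `COC[C:9]1(COC)[S:1][O:8][C:3](C(F)(F)F)=[C:7]1C(F)(F)F` and `C[C:9]1(C)[S:1][O:8][C:3](C(F)(F)F)=[C:7]1C(F)(F)F` close in this way. The varied group sits directly on C9, an atom that takes part in one of the new bonds.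

The forecaster reasoned that an alkyne with two trifluoromethyl groups would be strongly electron-poor, and that the step would depend mainly on how readily C9 and O8 give up electron density to it. A methyl group on C9 was thought to be a mild donor. The ether oxygen one atom away from C9 should pull electron density inductively and make C9 less nucleophilic. That withdrawal should raise the barrier. The forecaster expected the larger methoxymethyl arms to add a further penalty near the trifluoromethyl group on C7. Weak contacts between the ether groups and the fluorine atoms might offset part of that penalty. The forecaster concluded that the methyl member would have the lower barrier by some margin.

The level is ωB97M-V/def2-TZVP//B3LYP-D3(BJ)/def2-SVP in the gas phase and the energies are given in electronic energy, unless something else is named; a barrier is counted from the separated molecules. On the direction of the effect, the blind forecast that the methyl member would have the lower barrier does not hold: the barrier in electronic energy above the separated molecules at ωB97M-V/def2-TZVP//B3LYP-D3(BJ)/def2-SVP in the gas phase for the methoxymethyl member, 12.2 kcal/mol, is lower than that for the methyl member, 14.7 kcal/mol. The blind forecast of 2.0 kcal/mol for the gap by which the methyl member would lie below the other, both barriers taken in electronic energy above the separated molecules at ωB97M-V/def2-TZVP//B3LYP-D3(BJ)/def2-SVP in the gas phase, came out 4.5 kcal/mol too large. Between the two members, the barrier in electronic energy above the separated molecules at ωB97M-V/def2-TZVP//B3LYP-D3(BJ)/def2-SVP in the gas phase of the methoxymethyl member lies 2.5 kcal/mol below that of the methyl member.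

The transition states come next, and by bond order is meant the Wiberg bond order in the IAO basis, by charge the IAO charge, at B3LYP-D3(BJ)/def2-SVP. The transition state is early in both members. The two forming bonds, C9-C7 and O8-C3, are the place to look at now, along with the atoms that carry them. The two members are about the same in the share of its change in bond order that C9-C7 has made, the share of its change in bond order that O8-C3 has made, the charge on O8, the charge on C7 and the charge on C3, all at the transition state. The atom left to compare is C9, which carries the varied group. In the calculation, the charge on C9 at the transition state of the methoxymethyl member, -0.13 e, is more negative than that at the transition state of the methyl member, -0.07 e.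

As for where the step ends, the reaction energy in electronic energy between the separate, relaxed molecules of the two sides at ωB97M-V/def2-TZVP//B3LYP-D3(BJ)/def2-SVP in the gas phase for the methoxymethyl member, -60.9 kcal/mol, is lower than that for the methyl member, -54.4 kcal/mol. Finally, the barrier in electronic energy above the separated molecules at B3LYP-D3(BJ)/def2-SVP in the gas phase for the methyl member, 4.7 kcal/mol, is higher than that for the methoxymethyl member, 0.9 kcal/mol.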